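`FC(F)(F)[C:3]#[N+:2][O-:9].CC(=O)O[CH:6]=[C:7](C)C`

The ring in which the bonds change has five atoms: C3, N2 and O9 of `[O-:9][N+:2]#[C:3]C(F)(F)F`, and C6 and C7 of the alkene. C3-C6 forms on one side of this ring, and O9-C7 forms on the other. The acetoxy member is `FC(F)(F)[C:3]#[N+:2][O-:9].CC(=O)O[CH:6]=[C:7](C)C>>CC(=O)O[C@@H:6]1[C:3](C(F)(F)F)=[N:2][O:9][C:7]1(C)C`, and the formyl member is `FC(F)(F)[C:3]#[N+:2][O-:9].C[C:7](C)=[CH:6]C=O>>C[C:7]1(C)[O:9][N:2]=[C:3](C(F)(F)F)[C@@H:6]1C=O`.

Both alkenes carry two methyl groups on C7. They differ in one group on C6: an acetoxy group in `CC(=O)O[CH:6]=[C:7](C)C`, a formyl group in `C[C:7](C)=[CH:6]C=O`. C6 gains a bond in this step. The change therefore sits directly on a reacting atom.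

What does this swap do to the barrier? Which of the two new bonds responds to it, C3-C6 on the changed atom or O9-C7 at the other alkene carbon? And what happens to the charge on those two carbons?

For the energies, barriers are counted from the separated molecules; unless something else is named they are given in electronic energy, in the gas phase, at ωB97M-V/def2-TZVP//B3LYP-D3(BJ)/def2-SVP. In the calculation, going from the formyl member to the acetoxy member raises the barrier in electronic energy above the separated molecules at ωB97M-V/def2-TZVP//B3LYP-D3(BJ)/def2-SVP in the gas phase by 1.4 kcal/mol, from 11.1 kcal/mol to 12.5 kcal/mol.

Now the two transition states, where by bond order is meant the Wiberg bond order in the IAO basis, by charge the IAO charge, at B3LYP-D3(BJ)/def2-SVP. The transition state is early in both members.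

The bond to ask about now is C3-C6, on the atom that carries the changed group. The optimised structures show lengths of 2.22 Å for C3-C6 and 2.46 Å for O9-C7 at the transition state of the acetoxy member, and lengths of 2.24 Å for C3-C6 and 2.39 Å for O9-C7 at the transition state of the formyl member. Across the pair, the two members are about the same in the C3-C6 distance and the charge on O9, all at the transition state.

Then comes O9-C7, the bond at the other alkene carbon: O9-C7 at the transition state of the formyl member, 2.39 Å, is shorter than that bond at the transition state of the acetoxy member, 2.46 Å.

What charge sits on the changed atom? The charge on C6 at the transition state of the formyl member, -0.23 e, is more negative than that at the transition state of the acetoxy member, 0.01 e. At the other alkene carbon, the charge on C7 at the transition state of the acetoxy member, 0.06 e, is more negative than that at the transition state of the formyl member, 0.13 e.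

Where does the step end? The reaction energy in electronic energy between the separate, relaxed molecules of the two sides at ωB97M-V/def2-TZVP//B3LYP-D3(BJ)/def2-SVP in the gas phase for the formyl member, -54.1 kcal/mol, is higher than that for the acetoxy member, -58.3 kcal/mol.

A second pair of barriers belongs here: the barrier in electronic energy above the separated molecules at B3LYP-D3(BJ)/def2-SVP in the gas phase for the formyl member, 6.9 kcal/mol, and that for the acetoxy member, 6.9 kcal/mol, are about the same.

Does the O9-C7 distance at the transition state go along with the barrier here?

In this pair the lower barrier in electronic energy above the separated molecules at ωB97M-V/def2-TZVP//B3LYP-D3(BJ)/def2-SVP in the gas phase goes with the shorter O9-C7 distance at the transition state.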